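What can be read off the drawing alone, with nothing taken on trust? The reaction is `Br[C:4]#[N+:5][O-:2].CC[C:9](C(F)(F)F)=[O:3]>>CC[C@@:9]1(C(F)(F)F)[O:2][N:5]=[C:4](Br)[O:3]1`. On the left, C4 carries a bromine atom and is triply bonded to N5. N5 bears a formal plus charge and holds O2, which bears a formal minus charge. In the other molecule, C9 carries an ethyl group and a trifluoromethyl group and is double-bonded to O3. On the right, C4-O3 and O2-C9 are new bonds, and C9, O2, N5, C4 and O3 make up a five-membered ring.

The step drawn here, read from left to right, is a 1,3-dipolar cycloaddition of a nitrile oxide to a carbonyl group.

How high is the barrier of this step? And before that can be answered: high in which kind of energy, and counted from where? A figure needs its terms: what follows is electronic energy at ωB97M-V/def2-TZVP on geometries from B3LYP-D3(BJ)/def2-SVP in the gas phase, with each barrier counted from the separated molecules, wherever nothing else is named. The calculation gives an 8.0 kcal/mol barrier at ωB97M-V/def2-TZVP//B3LYP-D3(BJ)/def2-SVP in the gas phase, in electronic energy, above the separated molecules.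

What has to be known next is the effect of zero-point motion. The step then shows an 8.8 kcal/mol barrier at ωB97M-V/def2-TZVP//B3LYP-D3(BJ)/def2-SVP in the gas phase, in electronic energy with zero-point energy, above the separated molecules. The enthalpy of activation is the heat content of the transition state minus that of the starting molecules at constant pressure, with zero-point and thermal terms included. For this quantity the step has a 7.8 kcal/mol barrier at ωB97M-V/def2-TZVP//B3LYP-D3(BJ)/def2-SVP in the gas phase, in enthalpy, above the separated molecules.

Free energy comes next, and it has to be pinned down. The harmonic treatment yields a 22.1 kcal/mol barrier at ωB97M-V/def2-TZVP//B3LYP-D3(BJ)/def2-SVP in the gas phase, in free energy (harmonic, 1 atm), above the separated molecules. What of the level that supplied the geometries? The barrier, counted from the separated molecules, rises by 14.1 kcal/mol when free energy (harmonic, 1 atm) takes the place of electronic energy at B3LYP-D3(BJ)/def2-SVP in the gas phase. Does the handling of the low modes matter? Treated after Grimme, they leave a 21.7 kcal/mol barrier at ωB97M-V/def2-TZVP//B3LYP-D3(BJ)/def2-SVP in the gas phase, in free energy (low modes after Grimme, 1 atm), above the separated molecules. And the standard state? Keeping the harmonic modes and changing it, the step shows a 20.2 kcal/mol barrier at ωB97M-V/def2-TZVP//B3LYP-D3(BJ)/def2-SVP in the gas phase, in free energy (harmonic, 1 M), above the separated molecules. With both changes made, the figure is a 19.8 kcal/mol barrier at ωB97M-V/def2-TZVP//B3LYP-D3(BJ)/def2-SVP in the gas phase, in free energy (low modes after Grimme, 1 M), above the separated molecules.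

A sceptic still has to ask about the zero. Up to here the count began at the separated molecules, yet the two partners also form a complex at the reactant end of the path. That minimum is a second zero. Here the step has a 14.6 kcal/mol barrier at ωB97M-V/def2-TZVP//B3LYP-D3(BJ)/def2-SVP in the gas phase, in electronic energy, above the complex of the two partners. The same complex, in harmonic free energy, gives a 17.9 kcal/mol barrier at ωB97M-V/def2-TZVP//B3LYP-D3(BJ)/def2-SVP in the gas phase, in free energy (harmonic, 1 atm), above the complex of the two partners. How far apart do the two zeros lie? Counted from the complex of the two partners the barrier in electronic energy at B3LYP-D3(BJ)/def2-SVP in the gas phase is 8.0 kcal/mol higher than counted from the separated molecules. Keep basis-set superposition in mind: with a double-zeta basis, partners that sit close use each other's basis functions, so the complex and the saddle point both come out a few kcal/mol too low relative to the separated molecules.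

Where does the step lead? The path shows a reaction energy of -30.7 kcal/mol at B3LYP-D3(BJ)/def2-SVP in the gas phase, in electronic energy, between the minima at the two ends of the path. The step has a reaction energy of -40.3 kcal/mol at ωB97M-V/def2-TZVP//B3LYP-D3(BJ)/def2-SVP in the gas phase, in electronic energy, between the minima at the two ends of the path.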